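The question is how high the barrier is for `c1cc(C#Cc2ccccc2)sc1/[CH:4]=[N:6]/c1ccc(F)cc1.[CH:5]1CCCC[C:9]=1[N:8]1CCC[C@H]1[C:2]([OH:7])=O>>[N+:8]1(=[C:9]2\CCCC[C@H:5]2[C@H:4]([NH:6]c2ccc(cc2)F)c2ccc(s2)C#Cc2ccccc2)/CCC[C@H]1[C:2](=O)[O-:7]`, and how long C4-C5 and H7-O7 are at the saddle point.

The forecaster could see the structures of the substrate and the cyclohexanone proline enamine, the bonds that change, the level and the medium; it could see no number of the calculation. As drawn, C4-C5 forms between the imine carbon and the enamine carbon, N6-H7 forms at the imine nitrogen, and H7-O7 breaks at the carboxylic acid of the proline unit. In the product, N8 carries a positive formal charge and O7 a negative one. In kind, the step is an addition of a proline enamine to an imine.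

The forecaster pictured the acid binding N6 in a single organized assembly. It reasoned that a neutral imine was a weak electrophile and that the thiophene ring offered little extra activation. It thought that the fluorophenyl group left N6 only modestly basic, so that the acid would have to give up its proton substantially. The forecaster argued that the charge-separated product would find little stabilization in the gas phase. The forecaster judged that the transition state should therefore come fairly late in C4-C5 formation, with the moving proton keeping the charges close. H7-O7 should be clearly stretched and short of broken, with H7 somewhat nearer to O7 or shared with N6. For the barrier, attractive contacts between the two sizable partners should place the electronic energy of the transition state close to that of the separate molecules. Joining two molecules into one should then add a free-energy cost, and the forecaster reasoned that these two terms gave its barrier.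

Both geometries and energies come from OrbMol v2, which is a neural network potential. Throughout, the scale is gas-phase free energy (Grimme's treatment of low modes, 298 K, 1 atm), from the isolated molecules. The step as a whole comes with a 9.6 kcal/mol reaction energy, between the separate, relaxed molecules of both sides. The climb to the saddle point comes out as a 22.1 kcal/mol barrier. The blind guess of 17.0 kcal/mol for the barrier turned out 5.1 kcal/mol too low. The path was followed from a single starting conformer.

Now the geometry and the bonding of the saddle point. The bond orders are Wiberg values, computed with GFN2-xTB. The enamine unit shows a bond order of 1.40 for C9-C5 at the saddle point and a bond order of 1.34 for N8-C9. The imine and the carboxyl group show a bond order of 1.34 for N6-C4 and a bond order of 1.41 for O7-C2. The new bond to hydrogen has a bond order of 0.79 for N6-H7. The optimised structures give N6-H7 at 1.06 Å at the saddle and N6-H7 at 1.03 Å at the path's end.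

The new carbon-carbon bond has a bond order of 0.28 for C4-C5 at the saddle point. Its geometry gives C4-C5 measuring 2.27 Å at the transition state. The guess of 2.05 Å for C4-C5 came out 0.22 Å too short. For comparison, the computation finds C4-C5 at 1.59 Å at the product end of the path.

The bond that breaks has a bond order of 0.10 for H7-O7 at the saddle. The two structures give H7-O7 of length 0.98 Å at the reactant end and H7-O7 at 1.60 Å at the saddle. The guess of 1.15 Å for H7-O7 was 0.45 Å too short. The potential imitates ωB97M-V with def2-TZVPD. To agree with DFT on like steps, the energy of the saddle point was lowered by three tenths of a kcal/mol.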